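On seeing `c1c2c(nc(-c3cccnc3)nc2N[c:7]2ccc([cH:3][cH:2]2)CCN2CCc3cc(OC)c(cc3C2)OC)ccc1.[CH3:5]>>O(c1c(OC)cc2CN(CCC3C=C[C:7]([C@@H:2]([CH:3]=3)[CH3:5])Nc3c4ccccc4nc(n3)-c3cccnc3)CCc2c1)C`, the forecaster reasoned that the new bond would more than repay what the ring would give up. As drawn, the step is an addition of a small carbon radical to a ring carbon of a six-membered aromatic ring.

In the substrate, C7 bears the bridging amine nitrogen, C2 bears one hydrogen, and C3 lies on the other side of C2, next to the ring carbon that carries the ethylene chain. In the product, C2 bears the methyl carbon C5 and one hydrogen, C7 is drawn as the radical centre, and C3 has a double bond to the ring carbon that carries the chain. C2-C5 forms, while C2-C7 and C3-C2 each drop to a single bond.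

The forecaster reasoned that spin density in the adduct would land on C7. The nitrogen lone pair should then stabilise the adduct, and some of this help should reach the transition state. The forecaster argued that this lone pair would be partly tied up with the electron-poor fused ring, and this should reduce its donation. The alkyl chain should add a small further stabilisation. The forecaster judged the methyl radical nearly neutral in polarity and expected no strong polar acceleration. It expected an electronic barrier slightly below that of plain benzene. Merging two species into one should carry an entropy penalty from the lost translation and rotation of the small radical, and soft modes at the transition state should recover some of it. The forecaster combined these terms into a free-energy barrier. It pictured an early transition state, so it expected a long forming bond between C2 and C5, well beyond its final length.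

Barriers count from the isolated molecules, as gas-phase free energy (low modes after Grimme, 298 K, 1 atm). The origin of structures and energies is OrbMol v2, a neural network potential.

For the addition of the methyl radical to C2, the computation gives a barrier of 19.5 kcal/mol. The blind forecast of 16.0 kcal/mol for the barrier ended up 3.5 kcal/mol too low. The step as a whole comes out with a reaction energy of -3.5 kcal/mol, between the separated, relaxed molecules of both sides. One initial conformer underlies the barrier.

Now the ring around the point of attack. The substrate ring has a C2-C7 separation of 1.39 Å in the path's first minimum and C3-C2 measuring 1.39 Å in the path's first minimum. The saddle point shows C2-C7 of length 1.42 Å at the transition state and C3-C2 measuring 1.41 Å at the transition state. The optimised product has C2-C7 measuring 1.51 Å at the path's end and C3-C2 measuring 1.50 Å at the product end of the path, beside C2-C5 of length 1.55 Å at the product end of the path. The new bond itself appears in the saddle-point structure with a C2-C5 separation of 2.19 Å at the saddle. The guess of 2.30 Å for C2-C5 proved 0.11 Å too long. The potential was built to copy ωB97M-V in def2-TZVPD. A shift fitted to DFT on steps of this kind raised the energy of the separated reactants by four tenths of a kcal/mol.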